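In `O=[N+]([O-])c1cccc([C@H:9]2[CH:4]=[CH:1][CH2:6][S@@:7](=O)[O:8]2)c1>>O=[N+]([O-])c1cccc(/[CH:9]=[CH:4]\[CH:1]=[CH2:6])c1.O=[S:7]=[O:8]`, the groups at the reacting atoms stand in the left-hand structure: C9 carries one hydrogen and a phenyl ring whose nitro group stands meta to C9, and S7 carries one oxygen outside the ring. The step drawn here, read from left to right, is a retro-hetero-Diels-Alder loss of sulfur dioxide from a sultine to a diene. The reactant is a six-membered ring, made of C9, C4, C1, C6, S7 and O8 in that sequence. C9 is bonded to O8 and to C4. C4 and C1 are joined by the one carbon-carbon double bond of the ring, and each of them bears one hydrogen. C6 is a methylene group between C1 and S7. S7 is bonded to three atoms: C6, O8 and the outer oxygen. Both C9 and S7 are stereocentres as drawn. The phenyl ring and its nitro group appear unaltered on the right-hand side. Two bonds break, C6-S7 and C9-O8, and the six-membered ring opens into two molecules. C6-C1 rises to a double bond. C4-C9 rises to a double bond. C1-C4 drops to a single bond. O8-S7 rises to a double bond. C6 is now a terminal methylene group, and C9 bears its hydrogen and the aryl group. The C4-C9 double bond is drawn cis, with the aryl group on C9 and the vinyl group on C4 on the same side. S7 departs with its two oxygens as sulfur dioxide, and neither stereocentre remains. Geometries from B3LYP-D3(BJ)/def2-SVP; on them electronic energies in the gas phase, barriers from the reactant at its lowest located minimum. The path computed for this step runs through the exo saddle point. -4.1 kcal/mol: by so much this step's barrier moves from B3LYP-D3(BJ)/def2-SVP, 20.3 kcal/mol, to B3LYP-D3(BJ)/def2-TZVP, 16.2 kcal/mol. The class's own record, 82 steps computed alike: a median move of -4.6 kcal/mol, eight of ten from -5.3 kcal/mol to -3.2 kcal/mol: this step lies inside that span. The barrier at B3LYP-D3(BJ)/def2-SVP with the class's median added came within 1.4 kcal/mol of the barrier at B3LYP-D3(BJ)/def2-TZVP in eight of ten or more of these steps: allow for as much on a next step of the class. For this step the sum is 15.7 kcal/mol and the barrier at B3LYP-D3(BJ)/def2-TZVP 16.2 kcal/mol: 0.5 kcal/mol apart, within the allowance; with nothing added the two barriers lie 4.1 kcal/mol apart; this step is itself among the 82 steps counted. B3LYP-D3(BJ)/def2-TZVP puts this step's barrier too low: on the same geometries ωB97M-V/def2-TZVP gives 26.8 kcal/mol.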